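`CO[C:9](=O)[C@:7]1(C)[CH:8]=[CH:3][C:2](OC)=[CH:5]1`

Take the ring as drawn. The molecule is built on a five-membered carbon ring. One ring carbon, C7, carries a methyl group and the ester carbon C9, and its ring neighbours are C8 and C5. C8 and C5 each carry one hydrogen. C2, bonded to C3 and C5, carries a methoxy group. The reaction as drawn is `CO[C:9](=O)[C@:7]1(C)[CH:8]=[CH:3][C:2](OC)=[CH:5]1>>CO[C:9](=O)[C@H:8]1[C:7](C)=[CH:5][C:2](OC)=[CH:3]1`. The step drawn here, read from left to right, is a [1,5]-sigmatropic shift of an acyl group around a cyclopentadiene ring.

On paper, C9-C8 forms and C9-C7 breaks. C7-C5 rises to a double bond and C3-C2 rises to a double bond, while C8-C3 drops to a single bond and C2-C5 drops to a single bond. C8 then carries the ester group and its hydrogen.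

The forecaster reasoned that no intermediate was plausible. The forecaster pictured one transition state with C9 attached to C7 and C8 at once, so the path should run in one stage. It argued that a carbonyl group should migrate well because its empty orbital could take up electron density from the ring. It reasoned that the methyl group on C7 would make C9-C7 weak and willing to stretch. It reasoned that the methoxy group on C2 should help by pushing electron density into the diene. The forecaster concluded that the barrier should lie well below what an alkyl group would need. The forecaster expected C9-C7 to stretch ahead of the formation of C9-C8 because the bond to the quaternary carbon should be the weaker one. It reasoned that C9 would be bonded about equally to C7 and C8 at the saddle point, so the transition state should lie roughly midway.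

Now for the calculation. What follows is electronic energy at B3LYP-D3(BJ)/def2-SVP in the gas phase, with each barrier counted from the minimum at the reactant end of the path, wherever nothing else is named. Charges are IAO charges and bond orders are Wiberg bond orders in the IAO basis.

Look at C9 and its two partners, C7 and C8. 1% into the stretch of the path in which the bonds change, the electronic energy at B3LYP-D3(BJ)/def2-SVP in the gas phase stands at 5.9 kcal/mol above the minimum at the reactant end of the path; C9-C8 is 2.27 Å long (bond order 0.06), C9-C7 is 1.56 Å long (0.87).

Where does the transition state lie? The transition state is reached at 52% of the stretch of the path in which the bonds change. Around C9, 52% into the stretch of the path in which the bonds change, the electronic energy at B3LYP-D3(BJ)/def2-SVP in the gas phase stands at 25.6 kcal/mol above the minimum at the reactant end of the path; C9-C8 is 1.92 Å long (bond order 0.41), C9-C7 is 1.90 Å long (0.43). The blind forecast that the transition state would be central holds: at the transition state the two forming and breaking bonds stand, on average, at 48% of their change in bond order; under 40% counts as early and over 60% as late, so it is central; the per cent of the stretch measures something else, the place on the way.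

Do the two bonds at C9 change together or one after the other? The blind forecast that C9-C7 would change before C9-C8 along the path has the numbers leaning for it: the changes in bond order up to the transition state put C9-C7 slightly ahead, though not by enough on every measure for a firm call. For the shape of the path, the forecast that the path would run in one stage holds: along the path the bonds change in one stage.

How high is the barrier? The calculation gives a 28.3 kcal/mol barrier above the minimum at the reactant end of the path, in electronic energy at ωB97M-V/def2-TZVP//B3LYP-D3(BJ)/def2-SVP in the gas phase. The path itself has a 25.6 kcal/mol barrier above the minimum at the reactant end of the path, in electronic energy at B3LYP-D3(BJ)/def2-SVP in the gas phase. The blind forecast of 24.0 kcal/mol for the barrier in electronic energy above the minimum at the reactant end of the path at B3LYP-D3(BJ)/def2-SVP in the gas phase came out 1.6 kcal/mol too low, which counts as a hit.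

At 52% of the stretch of the path in which the bonds change, the path is not yet at its end: the energy there lies 33.3 kcal/mol above the minimum at the product end of the path. The step has a reaction energy of -7.7 kcal/mol between the minima at the two ends of the path, in electronic energy at B3LYP-D3(BJ)/def2-SVP in the gas phase.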